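A: Which bonds change in `C1C[C:5](=[O+:2][O-:8])C1.COC(=O)CCC[SH:7]>>COC(=O)CCC[S:7][C:5]1([O:2][OH:8])CCC1`, and how high is the barrier?

B: Partner A is `[O-:8][O+:2]=[C:5]1CCC1`, which bears O2, C5 and O8, and partner B is `COC(=O)CCC[SH:7]`, which bears H7 and S7. Start with the frontier orbitals, the HOMO of partner A at -6.0 eV at B3LYP-D3(BJ)/def2-SVP and the LUMO of partner A at -1.9 eV at B3LYP-D3(BJ)/def2-SVP. Beside these stand the HOMO of partner B at -6.4 eV at B3LYP-D3(BJ)/def2-SVP and the LUMO of partner B at 0.1 eV at B3LYP-D3(BJ)/def2-SVP. Which pairing of filled and empty orbital lies closer? Here the gap from the HOMO of partner A to the LUMO of partner B at B3LYP-D3(BJ)/def2-SVP, 6.1 eV, is larger than the gap from the HOMO of partner B to the LUMO of partner A at B3LYP-D3(BJ)/def2-SVP, 4.5 eV.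

As drawn, from left to right, this step is an addition of the S-H bond of a single thiol molecule across a carbonyl oxide, computed in the gas phase.

Now read the drawing. Partner A carries a four-membered carbon ring. One ring carbon, C5, is double-bonded to O2, which bears a positive formal charge, and O2 is joined to O8, which bears a negative one. Partner B has an ester group at one end of a chain of three methylene groups and the S7-H7 bond at the other. Two bonds form, C5-S7 and O8-H7, and S7-H7 breaks. C5-O2 drops to a single bond. Does the path run in one stage or in more? How far has each bond come at the saddle point?

The path runs in one stage. By bond order is meant the Wiberg bond order in the IAO basis, by charge the IAO charge, at B3LYP-D3(BJ)/def2-SVP. The saddle point shows C5-S7 at 2.59 Å and O8-H7 at 1.63 Å and S7-H7 at 1.44 Å at the transition state. The bond to be broken starts from S7-H7 at 1.37 Å at the reactant end of the path. The new bonds end as C5-S7 at 1.85 Å at the product end of the path and O8-H7 at 0.98 Å. On average the three forming and breaking bonds stand at 21% of their change in bond order at the transition state, and the transition state is early. For the travelling hydrogen, at the transition state, O8-H7 and S7-H7 are about equally far along, and along the path O8-H7 and S7-H7 change together.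

Which partner gives electrons on the way up? Partner B has given up 0.06 e of charge at the transition state, and partner A has taken up 0.06 e of charge at the transition state.

That leaves the height of the climb and the place where the step ends. Unless something else is named, barriers are counted from the complex of the two partners and given in electronic energy, in the gas phase, at ωB97M-V/def2-TZVP//B3LYP-D3(BJ)/def2-SVP. The calculation gives a barrier that comes to 4.0 kcal/mol in electronic energy above the complex of the two partners at ωB97M-V/def2-TZVP//B3LYP-D3(BJ)/def2-SVP in the gas phase. The step closes with a reaction energy that comes to -38.7 kcal/mol in electronic energy between the minima at the two ends of the path at ωB97M-V/def2-TZVP//B3LYP-D3(BJ)/def2-SVP in the gas phase.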